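`Fc1c(F)c(F)c([N:7]=[N+:5]=[N-:8])c(F)c1F.CO/[CH:4]=[CH:3]/C#N`

The ring in which the bonds change at the saddle point has five atoms, N7, N5 and N8 from the azide chain and C3 and C4 from the alkene, in the step `Fc1c(F)c(F)c([N:7]=[N+:5]=[N-:8])c(F)c1F.CO/[CH:4]=[CH:3]/C#N>>CO[C@@H:4]1[N:8]=[N:5][N:7](c2c(F)c(F)c(F)c(F)c2F)[C@H:3]1C#N`. As drawn, from left to right, this step is a 1,3-dipolar cycloaddition of an azide to an alkene. In `[N-:8]=[N+:5]=[N:7]c1c(F)c(F)c(F)c(F)c1F` the chain of three nitrogen atoms is attached to a pentafluorophenyl ring through N7, with N5 in the middle and N8 at the free end. In `CO/[CH:4]=[CH:3]/C#N` C4 carries the methoxy group, C3 carries the cyano group, and the two carbons share a double bond. Two bonds form, N7-C3 and N8-C4, and they close a five-membered ring in the product `CO[C@@H:4]1[N:8]=[N:5][N:7](c2c(F)c(F)c(F)c(F)c2F)[C@H:3]1C#N`. N7-N5 drops to a single bond, and C3-C4 drops to a single bond. The methoxy group ends up on the ring carbon bonded to N8, the cyano group on the ring carbon bonded to N7.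

The saddle point and the minima on both sides were optimised at B3LYP-D3(BJ)/def2-SVP in the gas phase, and every other level here is a single point on those structures. What does each other level do to the barrier of this one saddle point? How high is that barrier, level by level? And what becomes of the reaction energy? Here the level is B3LYP-D3(BJ)/def2-SVP in the gas phase, energies are told in electronic energy and a barrier is measured from the separated molecules, save where something else is named.

The series opens with two levels in which the dispersion term is removed. Set against B3LYP-D3(BJ)/def2-SVP, B3LYP/6-31G(d)//B3LYP-D3(BJ)/def2-SVP raises the barrier, counted from the separated molecules, by 6.2 kcal/mol; both barriers are in electronic energy in the gas phase. Next in line, set against B3LYP-D3(BJ)/def2-SVP, B3LYP/def2-SVP//B3LYP-D3(BJ)/def2-SVP raises the barrier, counted from the separated molecules, by 8.2 kcal/mol; both barriers are in electronic energy in the gas phase. The third case keeps the dispersion term and changes the basis set. Here, set against B3LYP-D3(BJ)/def2-SVP, B3LYP-D3(BJ)/def2-TZVP//B3LYP-D3(BJ)/def2-SVP raises the barrier, counted from the separated molecules, by 3.5 kcal/mol; both barriers are in electronic energy in the gas phase. Two levels with other functionals close the series. For the first of them, set against B3LYP-D3(BJ)/def2-SVP, M06-2X/6-311+G(d,p)//B3LYP-D3(BJ)/def2-SVP raises the barrier, counted from the separated molecules, by 4.5 kcal/mol; both barriers are in electronic energy in the gas phase. For the second, set against B3LYP-D3(BJ)/def2-SVP, PBE0-D3(BJ)/def2-SVP//B3LYP-D3(BJ)/def2-SVP moves the barrier, counted from the separated molecules, by 0.1 kcal/mol: the two values count as about the same; both barriers are in electronic energy in the gas phase.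

Now the barriers themselves, in the same series, with the geometry's own level at its head. Level after level on the same structures (the saddle point and the minima on both sides, from B3LYP-D3(BJ)/def2-SVP), the barrier in electronic energy above the separated molecules in the gas phase reads 17.4 kcal/mol at B3LYP-D3(BJ)/def2-SVP, 23.6 kcal/mol at B3LYP/6-31G(d), 25.6 kcal/mol at B3LYP/def2-SVP, 20.9 kcal/mol at B3LYP-D3(BJ)/def2-TZVP, 21.9 kcal/mol at M06-2X/6-311+G(d,p) and 17.3 kcal/mol at PBE0-D3(BJ)/def2-SVP.

The reaction energies come in the same series. For the product against the two starting molecules, the geometry's own level gives a reaction energy of -15.5 kcal/mol at B3LYP-D3(BJ)/def2-SVP in the gas phase, in electronic energy, between the separate, relaxed molecules of the two sides. The two levels with the dispersion term removed give a reaction energy of -10.3 kcal/mol at B3LYP/6-31G(d)//B3LYP-D3(BJ)/def2-SVP in the gas phase, in electronic energy, between the separate, relaxed molecules of the two sides and a reaction energy of -8.5 kcal/mol at B3LYP/def2-SVP//B3LYP-D3(BJ)/def2-SVP in the gas phase, in electronic energy, between the separate, relaxed molecules of the two sides. The third case gives a reaction energy of -9.7 kcal/mol at B3LYP-D3(BJ)/def2-TZVP//B3LYP-D3(BJ)/def2-SVP in the gas phase, in electronic energy, between the separate, relaxed molecules of the two sides. The series closes with a reaction energy of -20.1 kcal/mol at M06-2X/6-311+G(d,p)//B3LYP-D3(BJ)/def2-SVP in the gas phase, in electronic energy, between the separate, relaxed molecules of the two sides and a reaction energy of -22.3 kcal/mol at PBE0-D3(BJ)/def2-SVP//B3LYP-D3(BJ)/def2-SVP in the gas phase, in electronic energy, between the separate, relaxed molecules of the two sides.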